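The part that moves in `[CH2:4]1CN(C[CH2:1][N:2]1[C:6]([C@H:3](O)C(C)C)=[O:5])c1cc2c([nH]nc2)cc1` is the link between the carbonyl carbon C6 and the ring nitrogen N2. No bond forms or breaks: this is a turn about the carbon-nitrogen bond in a tertiary amide. On the carbon side of that link sit O5 and C3, and C3 bears a hydroxyl group, an isopropyl group and one hydrogen. On the nitrogen side sit C1 and C4, the methylene carbons of a piperazine ring whose far nitrogen carries an indazole through its benzene ring. Both are bonded alike, each to N2 and to one further methylene carbon. The turn carries this whole ring, with its indazole, around the link. OrbMol v2 (a neural network potential) gave the energies and structures. The drawing gives the bonds and leaves the path open. Which ring carbon faces O5 at each end? How far do the ring carbons swing, and where do they stand relative to the carbonyl on the way over? Does N2 keep its three neighbours in one plane? Does the link stretch, and do the other bonds at C6 respond? What does the passage cost, and do the two ends lie level?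

C4 and C1 trade places: C4 is on the side of O5 in the form it leaves, C1 in the form it reaches. Two torsions track the turn. The torsion O5-C6-N2-C4 runs from about 0° in the form it leaves to 63° at the saddle point and to about -175° in the form it reaches. The torsion angle O5-C6-N2-C1 is about -170° in the form it leaves, -59° at the saddle point and about 5° in the form it reaches. At the saddle point C4 and C1 straddle the carbonyl plane and lean toward O5. At the transition state the sum of the three bond angles at N2 comes to about 330°; it is 359° in the form it leaves and 360° in the form it reaches. C6-N2 is 1.35 Å in the form it leaves, 1.43 Å in the transition structure and 1.35 Å in the form it reaches. The remaining bonds at C6 complete the picture. C6-O5 is 1.23 Å in the form it leaves, 1.21 Å in the transition state and 1.23 Å in the form it reaches. At the transition state C6-C3 reads 1.51 Å; it is 1.53 Å in the form it leaves and 1.53 Å in the form it reaches. OrbMol v2 was built to copy ωB97M-V/def2-TZVPD. The energies belong to these same three points. Energies are gas-phase electronic energy, counted from the starting minimum. The passage from one form to the other requires a barrier of 15.2 kcal/mol. The path was traced from a single starting conformer. The end minus the start comes to 0.3 kcal/mol, and the two count as level. Just one of the two ways over the top was calculated.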